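`C[C:5]([CH:1]=[CH2:8])=[CH2:2].COC(=O)[CH:4]=[CH2:6]`

Look first at what is drawn, class. You have two dienes, each a chain of four carbons running C8, C1, C5, C2, and both meet the same partner, `[CH2:6]=[CH:4]C(=O)OC`. Which atoms take on a new neighbour? C2 and C8 at the ends of the diene, C4 and C6 at the alkene, where C4 carries the ester group. So C2-C4 and C8-C6 form, and a ring of six carbons closes. C1-C5 rises to a double bond, while C8-C1, C5-C2 and C6-C4 each drop to a single bond.

And what differs between the two reactions? One group: a methyl group in `[CH2:8]=[CH:1][C:5](=[CH2:2])C`, a methoxy group in `[CH2:8]=[CH:1][C:5](=[CH2:2])OC`. Where does that put the change? On C5, an atom that takes on no new neighbour but is joined directly to C2, one of the atoms that does.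

What would you guess from these drawings alone? The forecaster reasoned that the methoxy group would push electron density into the diene and toward C2. It mistakenly thought the ester group would make C4 the more electrophilic end, which is in fact the far carbon, C6, and on that premise it thought that the two ends, C2 and C4, would be well matched. The forecaster judged that a methyl group on C5 would do the same far more weakly. It concluded that this electronic effect would decide the matter. The forecaster expected the methoxy member to have the lower barrier, and it guessed the size of the gap as well.

For the energies, the level is ωB97M-V/def2-TZVP//B3LYP-D3(BJ)/def2-SVP in the gas phase and the energies are given in electronic energy, unless something else is named; a barrier is counted from the separated molecules. Each member's transition state is the exo one; the endo paths are not compared here. The blind forecast that the methoxy member would have the lower barrier does not hold: the barrier in electronic energy above the separated molecules at ωB97M-V/def2-TZVP//B3LYP-D3(BJ)/def2-SVP in the gas phase for the methoxy member, 19.9 kcal/mol, is higher than that for the methyl member, 18.4 kcal/mol. On the width of that gap, the blind forecast of 3.0 kcal/mol for the gap by which the methoxy member would lie below the other, both barriers taken in electronic energy above the separated molecules at ωB97M-V/def2-TZVP//B3LYP-D3(BJ)/def2-SVP in the gas phase, came out 4.5 kcal/mol too large. Stated from one member to the other, the barrier in electronic energy above the separated molecules at ωB97M-V/def2-TZVP//B3LYP-D3(BJ)/def2-SVP in the gas phase of the methoxy member lies 1.5 kcal/mol above that of the methyl member.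

Now open up each transition state. What should you ask about? The group sits beside C2. Ask about C2-C4, then about C8-C6 at the other end of the diene. By bond order is meant the Wiberg bond order in the IAO basis, by charge the IAO charge, at B3LYP-D3(BJ)/def2-SVP. The transition state is early in both members. Bond by bond and atom by atom, the two members are about the same in the share of its change in bond order that C8-C6 has made, the share of its change in bond order that C2-C4 has made, the charge on C8, the charge on C6 and the charge on C4, all at the transition state.

Where does the step end? The reaction energy in electronic energy between the separate, relaxed molecules of the two sides at ωB97M-V/def2-TZVP//B3LYP-D3(BJ)/def2-SVP in the gas phase for the methyl member, -47.1 kcal/mol, and that for the methoxy member, -46.6 kcal/mol, are about the same. The geometries come from a second method, with barriers of its own: the barrier in electronic energy above the separated molecules at B3LYP-D3(BJ)/def2-SVP in the gas phase for the methyl member, 11.6 kcal/mol, is lower than that for the methoxy member, 12.9 kcal/mol.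

That leaves C2 itself, the atom joined to C5. Here the two transition states part: the charge on C2 at the transition state of the methoxy member, -0.33 e, is more negative than that at the transition state of the methyl member, -0.26 e. Does the charge on C2 go along with the barrier in this pair?

In this pair the lower barrier in electronic energy above the separated molecules at ωB97M-V/def2-TZVP//B3LYP-D3(BJ)/def2-SVP in the gas phase goes with the less negative charge on C2 at the transition state.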